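Which bonds have to be made and broken, atom by atom, in `CC(=O)c1ccc(N=[C:1]=[N:4]C)cc1.[O:8]=[CH:6][OH:2]>>CC(=O)c1ccc(/N=[C:1](/[NH:4]C)[O:8][CH:6]=[O:2])cc1`?

The step drawn here, read from left to right, is an addition of a carboxylic acid to a carbodiimide over a ring of six, giving the O-acylisourea.

N4-H2 and C1-O8 are the new bonds on the product side, and O2-H2 is gone. H2 passes from O2 to N4.

What stands on the left side? One molecule is the carbodiimide `C[N:4]=[C:1]=Nc1ccc(C(C)=O)cc1`. Its central carbon, C1, carries one double bond to N4 and another to a second nitrogen. N4 bears a methyl group. The second nitrogen bears a benzene ring, and the ring carbon opposite that nitrogen bears an acetyl group. The other molecule is formic acid, `[O:8]=[CH:6][OH:2]`. Its carbon, C6, bears one hydrogen, a double bond to O8 and a single bond to O2, and O2 bears H2.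

What stands on the right side? The one product is the O-acylisourea `C[NH:4]/[C:1](=N/c1ccc(C(C)=O)cc1)[O:8][CH:6]=[O:2]`. C1 has three neighbours there: N4, O8 and the nitrogen on the benzene ring, with the double bond to that ring nitrogen. N4 bears its methyl group and the former H2. O8 links C1 to C6, and C6 bears its hydrogen and O2, as a formyl group.

What becomes of the bonds between the reacting atoms that neither form nor break? N4-C1 drops to a single bond. O8-C6 drops to a single bond as well. C6-O2 rises to a double bond.

The energies are electronic, in the gas phase; the two levels differ in how the energy is computed, not in the structures: the geometries are those of B3LYP-D3(BJ)/def2-SVP; each reaction energy is taken between the separate, relaxed molecules of the two sides.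

From B3LYP/def2-SVP to B3LYP-D3(BJ)/def2-SVP this step's reaction energy goes from -15.8 kcal/mol to -20.7 kcal/mol, a shift of -4.9 kcal/mol.

Over 71 counted steps of this class, the shift has its median at -5.4 kcal/mol; -6.2 kcal/mol to -4.8 kcal/mol holds eight of ten; this step, one of those counted, lies inside that span.

For a further step of this class, the class's rule gives that step's reaction energy at B3LYP-D3(BJ)/def2-SVP as the one at B3LYP/def2-SVP less 5.4 kcal/mol, with a margin of 0.8 kcal/mol (how far that span reaches from its median); the margin tells how well the one level can stand in for the other in this class, not how accurate either is.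

This step by the rule: -15.8 kcal/mol less 5.4 kcal/mol comes to -21.2 kcal/mol, against -20.7 kcal/mol at B3LYP-D3(BJ)/def2-SVP; the difference, 0.5 kcal/mol, is inside the margin; the rule aside, 4.9 kcal/mol separates the value at B3LYP/def2-SVP from the value at B3LYP-D3(BJ)/def2-SVP.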